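`Fc1ccc([C:1]2=[C:10](Cl)[C:6](=[O:9])[C:8](=[O:7])[O:3]2)cc1>>[O+:7]#[C-:8].Fc1ccc([C:1](=[O:3])[C:10](Cl)=[C:6]=[O:9])cc1`

`Cl[C:10]1=[C:1](C2OCCO2)[O:3][C:8](=[O:7])[C:6]1=[O:9]>>[O+:7]#[C-:8].Cl[C:10]([C:1](C1OCCO1)=[O:3])=[C:6]=[O:9]`

Read from left to right, both reactions drawn here are of one class: each is a loss of carbon monoxide from a furan-2,3-dione to an alpha-oxoketene.

What stays the same in the 4-fluorophenyl member and the 1,3-dioxolan-2-yl member: a five-membered ring of C1, C10, C6, C8 and O3, with the same reacting atoms and the same labels. Going round it, C1 is double-bonded to C10, and C10 carries a chlorine. C6 is a carbonyl carbon with O9. C8 is a second carbonyl carbon with O7, bonded to C6 and to the ring oxygen O3, and O3 closes the ring back to C1.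

Two bonds break, O3-C8 and C8-C6, and that opens the ring and releases C8 with O7 as carbon monoxide. As drawn, no new bond forms between atoms that start apart. Bonds already there get rewritten: O3-C1 rises to a double bond, C10-C1 drops to a single bond, C6-C10 rises to a double bond, and C8-O7 rises to a triple bond.

The one change is the group on C1. The 4-fluorophenyl member has a benzene ring there, with fluorine opposite the point of attachment. The 1,3-dioxolan-2-yl member has a saturated five-membered ring there, attached through its carbon between the two oxygens. C1 is an end of neither breaking bond, but it is directly bonded to O3, which is an end of O3-C8.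

Besides carbon monoxide, each member gives an open-chain product: C1 is a ketone carbon with O3 and keeps its group, and it is bonded to C10, which carries the chlorine and belongs to the ketene unit with C6 and O9.

Every barrier below is an electronic energy in the gas phase; the two barriers have the same kind of zero: the reactant at its lowest located minimum; no lower barrier is named where the two lie within 1.0 kcal/mol; the energies at both levels rest on the geometries optimised at B3LYP-D3(BJ)/def2-SVP.

At B3LYP-D3(BJ)/def2-SVP one finds a barrier of 35.4 kcal/mol for the 4-fluorophenyl member and of 30.1 kcal/mol for the 1,3-dioxolan-2-yl member; between the two lies a gap of 5.3 kcal/mol, the 1,3-dioxolan-2-yl member being the lower.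

At B3LYP-D3(BJ)/def2-TZVP, the 4-fluorophenyl member has a barrier of 31.7 kcal/mol and the 1,3-dioxolan-2-yl member one of 27.2 kcal/mol: the 1,3-dioxolan-2-yl member has the lower barrier, by 4.5 kcal/mol.

The change from B3LYP-D3(BJ)/def2-SVP to B3LYP-D3(BJ)/def2-TZVP moves the 4-fluorophenyl member's barrier by -3.7 kcal/mol and the 1,3-dioxolan-2-yl member's by -2.9 kcal/mol; with its sign, as the 1,3-dioxolan-2-yl member's barrier less the 4-fluorophenyl member's, the gap reads -5.3 kcal/mol and then -4.5 kcal/mol: a move of 0.8 kcal/mol.

Over 345 counted pairs, made of 238 reactions of this class, the same change of level moves a barrier by 3.4 kcal/mol in the median and a pair's gap by 0.2 kcal/mol, sizes without sign; eight of ten gaps move by 0.7 kcal/mol or less; the order that is called at B3LYP-D3(BJ)/def2-SVP, in 196 pairs, stands at B3LYP-D3(BJ)/def2-TZVP in 179, is turned round in none and is too close to call in 17; this pair is among those counted.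

For a further pair of this class, the gap at B3LYP-D3(BJ)/def2-SVP carries over to B3LYP-D3(BJ)/def2-TZVP as it is, within 0.7 kcal/mol in eight cases of ten; against a gap's 0.2 kcal/mol, a barrier's own median move is 3.4 kcal/mol: twice as much or more; these numbers leave aside how near either level comes to the truth.

The gap of this pair moves by 0.8 kcal/mol, which lies beyond the 0.7 kcal/mol that covers eight cases of ten; the order of the two holds, with the 1,3-dioxolan-2-yl member the lower at B3LYP-D3(BJ)/def2-SVP as at B3LYP-D3(BJ)/def2-TZVP.

How often such an estimate holds was counted on some computed cases of the class; for further cases it may hold less often.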